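A: The bonds at stake in `C[C:4]1=[C:8](F)[CH2:3][O:6][S@@:7](=O)[CH2:9]1>>C[C:4]([C:8](F)=[CH2:3])=[CH2:9].O=[S:7]=[O:6]` are C9-S7 and C3-O6, and both of them break.

B: And what is made? No two separate atoms get joined in that drawing.

A: Read the ring. C9-C4 rises to a double bond, and C8-C3 rises to a double bond. C4-C8 drops to a single bond. O6-S7 rises to a double bond. The methyl group stays on C4 and the fluorine on C8. The six-membered ring of `CC1=C(F)CO[S@@](=O)C1` comes apart into the diene `C=C(C)C(=C)F` and the small molecule `O=S=O`.

B: What class of step is this?

A: As drawn, from left to right, this step is a retro-hetero-Diels-Alder loss of sulfur dioxide from a sultine to a diene.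

B: Where do the structures come from?

A: The saddle point and the minima on both sides were optimised at B3LYP-D3(BJ)/def2-SVP, and every other level here is a single point on those geometries. At the saddle point the reacting atoms form a ring of six atoms, and the shape is endo.

B: Then two questions. How high is the saddle point above the reactant, and how far does that number differ from level to level?

A: What follows is electronic energy at B3LYP-D3(BJ)/def2-SVP in the gas phase, with each barrier counted from the reactant at its lowest located minimum, wherever nothing else is named. Breaking C9-S7 and C3-O6 costs the sultine a barrier that comes to 21.1 kcal/mol above the reactant at its lowest located minimum, in electronic energy at B3LYP-D3(BJ)/def2-SVP in the gas phase.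

B: And as a single point with PBE0-D3(BJ)/def2-TZVP?

A: The calculation there has a barrier that comes to 22.1 kcal/mol above the reactant at its lowest located minimum, in electronic energy at PBE0-D3(BJ)/def2-TZVP//B3LYP-D3(BJ)/def2-SVP in the gas phase.

B: With ωB97X-D/def2-TZVP?

A: That single point brings a barrier that comes to 24.4 kcal/mol above the reactant at its lowest located minimum, in electronic energy at ωB97X-D/def2-TZVP//B3LYP-D3(BJ)/def2-SVP in the gas phase.

B: Now the two ends of the step. What lies between the sultine and its two products?

A: The geometry's own level assigns the step a 13.7 kcal/mol reaction energy between the separate, relaxed molecules of the two sides, in electronic energy at B3LYP-D3(BJ)/def2-SVP in the gas phase. Next comes a 12.1 kcal/mol reaction energy between the separate, relaxed molecules of the two sides, in electronic energy at PBE0-D3(BJ)/def2-TZVP//B3LYP-D3(BJ)/def2-SVP in the gas phase. The third entry is a 5.3 kcal/mol reaction energy between the separate, relaxed molecules of the two sides, in electronic energy at ωB97X-D/def2-TZVP//B3LYP-D3(BJ)/def2-SVP in the gas phase.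

B: Back to the saddle point. Set each single point against the geometry's own level, in the same order.

A: In electronic energy in the gas phase, the change from B3LYP-D3(BJ)/def2-SVP to PBE0-D3(BJ)/def2-TZVP//B3LYP-D3(BJ)/def2-SVP moves the barrier, counted from the reactant at its lowest located minimum, by 1.0 kcal/mol: the two values count as about the same.

B: And the remaining one?

A: In electronic energy in the gas phase, the change from B3LYP-D3(BJ)/def2-SVP to ωB97X-D/def2-TZVP//B3LYP-D3(BJ)/def2-SVP raises the barrier, counted from the reactant at its lowest located minimum, by 3.3 kcal/mol.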